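How high is the barrier when the oxygen anion of this substrate attacks bromomethane, and how close can someone come from the structures alone?

Let us begin with what the forecaster could see: the drawn structures, the bonds that change, the level and the medium. What it could not see was any number from the calculation. The reaction as drawn is `C1N(C(SC=1n1n[c:9]([O-:7])cc1N)=C(C(C)=O)C(C)=O)c1ccccc1.[CH3:8][Br:2]>>C1=C(n2n[c:9]([O:7][CH3:8])cc2N)SC(N1c1ccccc1)=C(C(C)=O)C(C)=O.[Br-:2]`.

In kind, the step is a substitution of halide by an aryloxide.

The substrate holds a five-membered ring with two adjacent nitrogens. That ring bears an amino group, and one of its nitrogens is bonded to a second ring. The second ring contains sulfur and a nitrogen with a phenyl group, and one of its carbons is double-bonded to a carbon with two acetyl groups. On the first ring, C9 bears O7, which carries the negative charge. Bromomethane offers C8, bonded to Br2. O7-C8 forms and C8-Br2 breaks.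

The forecaster judged the anion a strong nucleophile. It reasoned that the charge on O7 would spread through C9 into the ring. The forecaster expected a larger barrier than for a bare alkoxide. It argued that the two acetyl groups should stabilise the charge further through polarization. It thought the amino group would keep the oxygen reasonably nucleophilic. From these effects the forecaster inferred one figure for the barrier. The forecaster expected a clearly exothermic step, with a strong carbon-oxygen bond forming and very weakly basic bromide leaving. It reasoned that this should give a somewhat early transition state, and it guessed one length for each changing bond.

Now for the calculation.

OrbMol v2 (a neural network potential) yielded both geometries and energies.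

Gas-phase electronic energy is meant, counted from the partners' complex, where nothing else is named.

The climb comes out as a barrier of 10.3 kcal/mol. The path started from one initial conformer.

The blind forecast of 10.0 kcal/mol for the barrier lay 0.3 kcal/mol too low.

Next comes the geometry. The three reacting atoms make an angle O7-C8-Br2 of 178° at the saddle point.

GFN2-xTB supplied the Wiberg bond orders and the charges.

For the two bonds that form and break, the calculation gives O7-C8 with a bond order of 0.33 at the saddle beside C8-Br2 with a bond order of 0.59. The ring carbon's bond to the oxygen stands at C9-O7 with a bond order of 1.35.

Consider the leaving bromide. The reactant has C8-Br2 of length 1.97 Å at the reactant end of the path, and the saddle point has C8-Br2 at 2.34 Å in the transition state.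

The forecast of 2.31 Å for C8-Br2 lay 0.03 Å too short.

On the oxygen side, the product has an O7-C8 separation of 1.42 Å at the path's end, and the computed saddle point shows O7-C8 of length 2.03 Å at the saddle point.

The guess of 2.02 Å for O7-C8 proved 0.01 Å too short. The potential mimics ωB97M-V with def2-TZVPD.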